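`C[N-:6][N+:9]#[C:5]C(F)(F)F.FC(F)(F)[C:7]#[CH:1]>>C[n:6]1[n:9][c:5](C(F)(F)F)[c:7](C(F)(F)F)[cH:1]1`

`CC[C:5]#[N+:9][N-:6]C.FC(F)(F)[C:7]#[CH:1]>>CC[c:5]1[n:9][n:6](C)[cH:1][c:7]1C(F)(F)F`

One class holds both reactions shown: taken from left to right as drawn, either one is a 1,3-dipolar cycloaddition of a nitrile imine to an alkyne.

The single change between the two reactions is the group on C5: the trifluoromethyl member carries a trifluoromethyl group there, the ethyl member an ethyl group. On the left-hand side of each stand two molecules. One is the nitrile imine, an open chain in which C5 is triple-bonded to N9, N9 is joined to N6, and N6 bears a methyl group; N9 carries the formal positive charge and N6 the negative one. The other is the alkyne, with a triple bond C7-C1, a hydrogen on C1 and a trifluoromethyl group on C7. On the right-hand side of each stands one molecule, with a ring of five atoms: N6, N9, C5, C7 and C1. The new bonds are C5-C7 and N6-C1. The triple bonds C5-N9 and C7-C1 are gone as triple bonds, and each pair of atoms stays joined in the ring. The formal charges are gone as well. The changed group sits directly on C5, an atom whose bonds change, on both sides: at the end of the triple bond on the left, and in the ring between N9 and C7 on the right, where it neighbours the trifluoromethyl group on C7.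

Lower means further towards the negative; at 1.0 kcal/mol or less apart, two reaction energies are too close to call; what is compared throughout is the electronic reaction energy at B3LYP-D3(BJ)/def2-SVP; for both members the reaction energy is taken between the separate, relaxed molecules of the two sides, right-hand side less left-hand side; in the solvent model no structure is relaxed again: reactants and products stand as optimised in the gas phase.

The trifluoromethyl member has a reaction energy of -122.4 kcal/mol in the gas phase, the ethyl member one of -121.4 kcal/mol; the two differ by 1.0 kcal/mol: too close to call.

Taken in a conductor-like polarizable continuum model of toluene, the reaction energy is -122.7 kcal/mol in the trifluoromethyl member's case and -120.8 kcal/mol in the ethyl member's: a difference of 1.9 kcal/mol, and the trifluoromethyl member lies lower.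

Subtracting the trifluoromethyl member's reaction energy from the ethyl member's gives the energy of a formal exchange: the ethyl member's reaction forwards, the trifluoromethyl member's backwards.

The shifts from the gas phase to the conductor-like model of toluene are -0.3 kcal/mol (the trifluoromethyl member) and +0.6 kcal/mol (the ethyl member); the difference was +1.0 kcal/mol and becomes +1.9 kcal/mol: a change of 0.9 kcal/mol.

For 114 counted pairs from 136 reactions of the class, a pair's difference changes by a median of 0.3 kcal/mol, against 0.8 kcal/mol for a reaction energy alone, both as sizes; in eight pairs out of ten the change is 0.7 kcal/mol or less; 87 pairs can be ranked in the gas phase, and in the conductor-like model of toluene the ranking is unchanged in 83, reversed in none and lost, as too close, in 4; this pair is one of the pairs counted for the class.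

On a further pair from this class, the difference in the gas phase is kept as the estimate in the conductor-like model of toluene, with 0.7 kcal/mol either way covering eight cases out of ten; the lower member stays the lower in 83 of 87 pairs that can be ranked; one reaction energy alone shifts by 0.8 kcal/mol in the median, at least double the 0.3 kcal/mol of a difference; the accuracy of the continuum model is not what these counts test.

This pair's own difference changes by 0.9 kcal/mol between the two settings, outside the rule's 0.7 kcal/mol; in the gas phase no lower member can be named, while in the conductor-like model of toluene the trifluoromethyl member lies lower.

How often such an estimate holds was counted on some computed cases of the class; for further cases it may hold less often.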